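Let me start with the drawing. `COC(=O)[C:1]1=[CH:6][C@H:2]2[C@H](C)[C@@H](OC)[C@@H:4]1[O:8][C:5]2=O>>COC(=O)[C:1]1=[CH:4][C@H](OC)[C@@H](C)[CH:2]=[CH:6]1.O=[C:5]=[O:8]`

C1 carries the methyl ester group and is double-bonded to C6. C6 is joined to C2. C2 holds C5, a carbonyl carbon, and its other ring neighbour is the carbon with the methyl group. C4 holds O8, and its ring neighbours are C1 and the carbon with the methoxy group. C5 and O8 are bonded to each other, so they form a bridge between C2 and C4. The carbon ring itself has six members.

Now I read the changes off the two sides. Two bonds break: C2-C5 and C4-O8. O8-C5 rises to a double bond. C2-C6 rises to a double bond. C1-C4 rises to a double bond. C6-C1 drops to a single bond. The bridge leaves as one small molecule, and the carbon ring remains with two double bonds.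

The step drawn here, read from left to right, is a retro-Diels-Alder loss of carbon dioxide from the bicyclic adduct of a 2-pyrone and an alkene.

I have three open questions. How high is the saddle point of this step? How does that height change from one method to another on the same geometries? Where does the path end in energy?

I fix the counting before I quote anything. Unless something else is named, an energy here is an electronic energy at ωB97M-V/def2-TZVP on geometries from B3LYP-D3(BJ)/def2-SVP in the gas phase, and a barrier is counted from the reactant at its lowest located minimum. The calculation finds a barrier of 40.2 kcal/mol in electronic energy above the reactant at its lowest located minimum at ωB97M-V/def2-TZVP//B3LYP-D3(BJ)/def2-SVP in the gas phase.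

Next I keep the geometries and swap the method. With the saddle point and the minima on both sides kept as optimised at B3LYP-D3(BJ)/def2-SVP, the barrier in electronic energy above the reactant at its lowest located minimum in the gas phase comes to 34.1 kcal/mol at B3LYP-D3(BJ)/def2-SVP, 40.4 kcal/mol at M06-2X/6-311+G(d,p), 41.5 kcal/mol at ωB97X-D/def2-SVP, 38.6 kcal/mol at ωB97X-D/def2-TZVP and 40.2 kcal/mol at ωB97M-V/def2-TZVP.

I take the method of the geometries as my reference and go through the shifts one at a time. Going from B3LYP-D3(BJ)/def2-SVP to M06-2X/6-311+G(d,p)//B3LYP-D3(BJ)/def2-SVP, in electronic energy in the gas phase, raises the barrier, counted from the reactant at its lowest located minimum, by 6.3 kcal/mol. Next, going from B3LYP-D3(BJ)/def2-SVP to ωB97X-D/def2-SVP//B3LYP-D3(BJ)/def2-SVP, in electronic energy in the gas phase, raises the barrier, counted from the reactant at its lowest located minimum, by 7.4 kcal/mol. Then, going from B3LYP-D3(BJ)/def2-SVP to ωB97X-D/def2-TZVP//B3LYP-D3(BJ)/def2-SVP, in electronic energy in the gas phase, raises the barrier, counted from the reactant at its lowest located minimum, by 4.5 kcal/mol.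

The medium comes last. I stay with the reference method and take one solvent in two models. Going from the gas phase to a conductor-like polarizable continuum model of acetonitrile at B3LYP-D3(BJ)/def2-SVP, in electronic energy, lowers the barrier, counted from the reactant at its lowest located minimum, by 1.1 kcal/mol. In the other model, going from the gas phase to the SMD (solvation model based on density) continuum model of acetonitrile at B3LYP-D3(BJ)/def2-SVP, in electronic energy, lowers the barrier, counted from the reactant at its lowest located minimum, by 1.1 kcal/mol.

Now the second solvent, again in two models. Going from the gas phase to a conductor-like polarizable continuum model of toluene at B3LYP-D3(BJ)/def2-SVP, in electronic energy, moves the barrier, counted from the reactant at its lowest located minimum, by 0.6 kcal/mol, which counts as about the same. In the other model, going from the gas phase to the SMD (solvation model based on density) continuum model of toluene at B3LYP-D3(BJ)/def2-SVP, in electronic energy, moves the barrier, counted from the reactant at its lowest located minimum, by 0.6 kcal/mol, which counts as about the same.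

That leaves my last question: where does the step lead? The step shows a reaction energy of -4.2 kcal/mol in electronic energy between the minima at the two ends of the path at B3LYP-D3(BJ)/def2-SVP in the gas phase. It has a reaction energy of -2.0 kcal/mol in electronic energy between the minima at the two ends of the path at ωB97M-V/def2-TZVP//B3LYP-D3(BJ)/def2-SVP in the gas phase.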